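`COc1ccccc1[CH:10]=[CH2:7].C[C:9](=[O:4])[O:1][OH:6]`

Let us start with what stands on the board. In the alkene, C10 carries a benzene ring, that ring has a methoxy group on the carbon neighbouring the point of attachment, and C10 is double-bonded to C7, a bare methylene end. In the other molecule, a methyl group sits on C9, C9 bears O4 through a double bond and O1 through a single bond, O1 is joined to O6, and O6 carries H6. Written out, the step is `COc1ccccc1[CH:10]=[CH2:7].C[C:9](=[O:4])[O:1][OH:6]>>COc1ccccc1[C@@H:10]1[CH2:7][O:6]1.C[C:9]([OH:4])=[O:1]`. As drawn, from left to right, this step is an epoxidation of an alkene by a peracid (the Prilezhaev reaction).

Now we read across the arrow. C7-O6 forms and C10-O6 forms, so the product holds a three-membered ring of C7, C10 and O6. O6-O1 breaks, O6-H6 breaks, and H6-O4 forms. C7-C10 drops to a single bond. On the other side, C9-O4 drops to a single bond and O1-C9 rises to a double bond.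

The saddle point and the minima on both sides were optimised at B3LYP-D3(BJ)/def2-SVP, and every other level here is a single point on those geometries. How high is the barrier on the way to these products, and how far does that number differ from one level to another? Unless the sentence names something else, read every energy as electronic energy at B3LYP-D3(BJ)/def2-SVP in the gas phase and every barrier as measured from the separated molecules.

We begin with the level that located the structures. The calculation gives a barrier that comes to 7.6 kcal/mol above the separated molecules, in electronic energy at B3LYP-D3(BJ)/def2-SVP in the gas phase. For the step from left to right, we write down a reaction energy that comes to -46.8 kcal/mol between the separate, relaxed molecules of the two sides, in electronic energy at B3LYP-D3(BJ)/def2-SVP in the gas phase.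

Next we change the basis set. That single point yields a barrier that comes to 5.9 kcal/mol above the separated molecules, in electronic energy at B3LYP-D3(BJ)/6-31G(d)//B3LYP-D3(BJ)/def2-SVP in the gas phase. For the whole step, it yields a reaction energy that comes to -45.1 kcal/mol between the separate, relaxed molecules of the two sides, in electronic energy at B3LYP-D3(BJ)/6-31G(d)//B3LYP-D3(BJ)/def2-SVP in the gas phase. In electronic energy in the gas phase, the change from B3LYP-D3(BJ)/def2-SVP to B3LYP-D3(BJ)/6-31G(d)//B3LYP-D3(BJ)/def2-SVP lowers the barrier, counted from the separated molecules, by 1.7 kcal/mol.

Then we replace both the functional and the basis set, and we ask the same two questions. This single point brings a barrier that comes to 21.0 kcal/mol above the separated molecules, in electronic energy at ωB97X-D/def2-TZVP//B3LYP-D3(BJ)/def2-SVP in the gas phase. Across the whole step, it brings a reaction energy that comes to -50.2 kcal/mol between the separate, relaxed molecules of the two sides, in electronic energy at ωB97X-D/def2-TZVP//B3LYP-D3(BJ)/def2-SVP in the gas phase. In electronic energy in the gas phase, the change from B3LYP-D3(BJ)/def2-SVP to ωB97X-D/def2-TZVP//B3LYP-D3(BJ)/def2-SVP raises the barrier, counted from the separated molecules, by 13.4 kcal/mol.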